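Which bonds have to be made and broken in `CO[C:3](=[O:7])[N-:4][N+:8]#[C:6]c1ccc(F)cc1>>CO[c:3]1[o:7][c:6](-c2ccc(F)cc2)[n:8][n:4]1`? The bond to make is C6-O7, and as drawn none has to break. C3-O7 drops to a single bond, and N4-C3 rises to a double bond. C6-N8, drawn triple on the left, stands in the ring on the right. The open chain runs from O7 through C3, N4 and N8 to C6, so joining its two ends closes a ring. The drawn product holds a five-membered ring, with the methoxy group on C3 and the fluorophenyl group on C6. On the left, N4 carries a formal negative charge and N8 a formal positive one; on the right, neither does. The step drawn here, read from left to right, is a ring closure of an N-acyl nitrile imine to a 1,3,4-oxadiazole. The ring closes through the carbonyl oxygen of the alkoxycarbonyl group on nitrogen, not through that group's alkoxy oxygen.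

How high is the climb from this open chain to the saddle point? The answer needs a convention. For all that comes, read every energy as electronic energy at ωB97M-V/def2-TZVP on geometries from B3LYP-D3(BJ)/def2-SVP in the gas phase unless the sentence names something else, and every barrier as measured from the reactant at its lowest located minimum. The calculation finds a 9.6 kcal/mol barrier at ωB97M-V/def2-TZVP//B3LYP-D3(BJ)/def2-SVP in the gas phase, in electronic energy, above the reactant at its lowest located minimum.

From where else can the count begin? The reactant is a single molecule, so there is no pair of partners to separate. The minimum at the reactant end of the path is a starting point of its own. The same saddle point gives a 7.1 kcal/mol barrier at ωB97M-V/def2-TZVP//B3LYP-D3(BJ)/def2-SVP in the gas phase, in electronic energy, above the minimum at the reactant end of the path.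

What becomes of the barrier when the geometries stay and the energy is taken at other levels? On the geometries optimised at B3LYP-D3(BJ)/def2-SVP, the saddle point's and those of the minima on both sides, the barrier in electronic energy above the reactant at its lowest located minimum in the gas phase comes to 11.2 kcal/mol at B3LYP-D3(BJ)/def2-SVP, 11.3 kcal/mol at B3LYP-D3(BJ)/def2-TZVP, 13.2 kcal/mol at M06-2X/def2-TZVP, 11.3 kcal/mol at PBE0-D3(BJ)/def2-TZVP and 9.6 kcal/mol at ωB97M-V/def2-TZVP.

How does each of these stand against the level that made the geometries? Set against B3LYP-D3(BJ)/def2-SVP, B3LYP-D3(BJ)/def2-TZVP//B3LYP-D3(BJ)/def2-SVP moves the barrier, counted from the reactant at its lowest located minimum, by 0.1 kcal/mol, which counts as about the same, both in electronic energy in the gas phase. Next, set against B3LYP-D3(BJ)/def2-SVP, M06-2X/def2-TZVP//B3LYP-D3(BJ)/def2-SVP raises the barrier, counted from the reactant at its lowest located minimum, by 2.0 kcal/mol, both in electronic energy in the gas phase. Then, set against B3LYP-D3(BJ)/def2-SVP, PBE0-D3(BJ)/def2-TZVP//B3LYP-D3(BJ)/def2-SVP moves the barrier, counted from the reactant at its lowest located minimum, by 0.1 kcal/mol, which counts as about the same, both in electronic energy in the gas phase.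

Where does the step lead? The ring closure has a -33.7 kcal/mol reaction energy at ωB97M-V/def2-TZVP//B3LYP-D3(BJ)/def2-SVP in the gas phase, in electronic energy, between the minima at the two ends of the path. It also has a -24.7 kcal/mol reaction energy at B3LYP-D3(BJ)/def2-SVP in the gas phase, in electronic energy, between the minima at the two ends of the path.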